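Start with the drawn structure, `C[O:2][C:4]1(O)C[N:6]=[C:1]1N`. It is a four-membered ring. C4 carries a hydroxyl group and a methoxy group, the methoxy oxygen being O2. Next to C4 in the ring sits C1, which bears an amino group and is drawn with a double bond to the ring nitrogen N6. A methylene group links N6 back to C4. In the product, `C[O:2][C:1]1(N)[N:6]2C[C:4]21O`, the methoxy group stands on C1 beside the amino group, and N6 is joined to C4 across the old ring, so two three-membered rings share that new bond.

Three bonds form or break as drawn. C4-N6 forms. C1-O2 forms. C4-O2 breaks. The double bond C1-N6 drops to a single bond. The reacting atoms C1, O2, C4 and N6 make up a ring of four atoms at the transition state.

What would one expect from the structures alone? The forecaster reasoned that the attack of the lone pair on N6 at C4 would be the driving event. It thought that C4 would release O2 only once N6 was pushing in, and that O2 would find C1 only once C1 had become electrophilic. The forecaster therefore expected C4-N6 to change ahead of C4-O2, with the carbon-oxygen events bunched afterwards, so that the path would pass a single transition state yet run in two stages. The forecaster also argued that the cage product should lie well above the amidine, and it concluded that the transition state should be late. For the barrier, the forecaster thought that a transannular attack, a poor leaving group and two fused small rings should make the step costly.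

Now to the path itself. Two conventions come before any number. On the energies, barriers are counted from the minimum at the reactant end of the path; unless something else is named they are given in electronic energy, in the gas phase, at B3LYP-D3(BJ)/def2-SVP. On the bonds, by bond order is meant the Wiberg bond order in the IAO basis, by charge the IAO charge.

The place to look is the middle of the stretch, where O2 sits between its old carbon and its new one. The calculation finds that at 50% of the stretch of the path in which the bonds change the electronic energy at B3LYP-D3(BJ)/def2-SVP in the gas phase is 66.7 kcal/mol above the minimum at the reactant end of the path, with C4-N6 at 1.97 Å (bond order 0.25), C1-O2 at 1.77 Å (0.47), C4-O2 at 2.25 Å (0.16). Where is the top of the hill? According to the calculation, the transition state comes at 48% of the stretch of the path in which the bonds change. On the position of the transition state: the blind forecast that the transition state would be late does not hold: judged by how far the bond changes have come, the transition state is central.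

Which bond moves when? For the old carbon-oxygen bond the calculation finds that C4-O2 is half changed at 25% of the stretch of the path in which the bonds change. For the cross-ring bond it finds that C4-N6 is half changed at 59% of that stretch. On the sequence: the blind forecast that C4-N6 would change before C4-O2 along the path does not hold: along the path C4-O2 changes before C4-N6. For the new carbon-oxygen bond the calculation finds that C1-O2 is half changed at 51% of the stretch of the path in which the bonds change. On the shape of the path: the blind forecast that the path would run in two stages does not hold: the path runs in one stage.

The next thing to check is the product end, where the methoxy group has settled on C1 and the question is how the cross-ring bond stands. The calculation finds that at 99% of the stretch of the path in which the bonds change the electronic energy at B3LYP-D3(BJ)/def2-SVP in the gas phase is 38.7 kcal/mol above the minimum at the reactant end of the path, with C4-N6 at 1.59 Å (bond order 0.73), C1-O2 at 1.40 Å (0.93), C4-O2 at 2.44 Å (0.04).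

That leaves the height of the climb. The calculation gives a barrier of 66.9 kcal/mol in electronic energy above the minimum at the reactant end of the path at B3LYP-D3(BJ)/def2-SVP in the gas phase. With the energy redone on the same geometry, it gives a barrier of 70.9 kcal/mol in electronic energy above the minimum at the reactant end of the path at ωB97M-V/def2-TZVP//B3LYP-D3(BJ)/def2-SVP in the gas phase. On the height: the blind forecast of 45.0 kcal/mol for the barrier in electronic energy above the minimum at the reactant end of the path at B3LYP-D3(BJ)/def2-SVP in the gas phase came out 21.9 kcal/mol too low.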